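`COC(=O)[C:5]1=[C:1](C(F)(F)F)[N:2](C)[C:8](=[O:9])[C:6]1=O>>COC(=O)[C:5](/[C:1](C(F)(F)F)=[N:2]/C)=[C:6]=O.[C-:8]#[O+:9]`

`COC(=O)[C:5]1=[C:1](N(C)C(C)=O)[N:2](C)[C:8](=[O:9])[C:6]1=[O:10]>>COC(=O)[C:5](/[C:1](N(C)C(C)=O)=[N:2]/C)=[C:6]=[O:10].[C-:8]#[O+:9]`

One class holds both reactions shown: taken from left to right as drawn, either one is a loss of carbon monoxide from a pyrrole-2,3-dione to an imidoylketene.

The trifluoromethyl member and the acetyl(methyl)amino member share one ring on the left-hand side: the five-membered ring of C1, N2, C8, C6 and C5, with a double bond between C5 and C1. N2 carries a methyl group, C8 the carbonyl oxygen O9, C6 a carbonyl oxygen as well, and C5 a methyl ester group. The right-hand side of each reaction holds two molecules: an open-chain imidoylketene and carbon monoxide. Two bonds are gone there, N2-C8 and C8-C6, so the ring is open and C8 stands apart with O9 as carbon monoxide. The right-hand side joins no pair of atoms that is unjoined on the left-hand side. N2-C1 rises to a double bond, the imine of the product. C5-C1 drops to a single bond. C6-C5 rises to a double bond, the ketene unit. C8-O9 rises to a triple bond. The one group that differs stands on C1: a trifluoromethyl group, bonded through its carbon, in the trifluoromethyl member, and an acetyl(methyl)amino group, bonded through its nitrogen, in the acetyl(methyl)amino member. C1 is itself an atom whose bonds change, and the group sits on it on both sides: on the left-hand side C1 is the ring atom between N2 and C5, on the right-hand side the chain atom between these two. C8 and C6 lie further off.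

Neither the kind of energy nor the level changes: each number is an electronic reaction energy at B3LYP-D3(BJ)/def2-SVP; which member has the lower, that is the more negative, reaction energy is said only for differences above 1.0 kcal/mol; one definition serves both members: right-hand side less left-hand side, taken between the separate, relaxed molecules of the two sides; reactants and products keep their gas-phase structures, and the solvent model is applied to these in a single-point calculation. The trifluoromethyl member has a reaction energy of 35.2 kcal/mol in the gas phase, the acetyl(methyl)amino member one of 37.0 kcal/mol; the difference comes to 1.8 kcal/mol, and the lower value belongs to the trifluoromethyl member. In a conductor-like polarizable continuum model of toluene the reaction energy of the trifluoromethyl member is 37.2 kcal/mol and that of the acetyl(methyl)amino member 39.6 kcal/mol: the trifluoromethyl member is lower in reaction energy by 2.4 kcal/mol. Run the acetyl(methyl)amino member's reaction forwards and the trifluoromethyl member's backwards, on paper: the energy of that exchange is the acetyl(methyl)amino member's reaction energy less the trifluoromethyl member's. On going from the gas phase to the conductor-like model of toluene the reaction energy of the trifluoromethyl member shifts by +2.0 kcal/mol, the one of the acetyl(methyl)amino member by +2.6 kcal/mol; the difference was +1.8 kcal/mol and becomes +2.4 kcal/mol: a change of 0.6 kcal/mol. From 139 reactions of this class 202 pairs were formed and counted: one reaction energy shifts by 2.3 kcal/mol and a pair's difference by 0.4 kcal/mol (median sizes); in eight pairs out of ten the difference changes by 0.8 kcal/mol at most; for the 150 pairs that can be ranked in the gas phase, the ranking in the conductor-like model of toluene is the same in 139, reversed in none and too close to call in 11; this pair is part of that count. For one more pair from the class, take the difference as it stands in the gas phase and use that value in the conductor-like model of toluene: eight pairs out of ten stay within 0.8 kcal/mol; the lower member stays the lower in 139 of 150 pairs that can be ranked; single reaction energies are shifted at least twice as much, 2.3 kcal/mol against 0.4 kcal/mol in the median; the accuracy of the continuum model is not what these counts test. Held against that rule, this pair's difference changes by 0.6 kcal/mol, within the rule's 0.8 kcal/mol; the trifluoromethyl member stays the lower member, in the gas phase and in the conductor-like model of toluene.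

How often such an estimate holds was counted on some computed cases of the class; for further cases it may hold less often.

With the geometries unchanged, a better level, ωB97M-V/def2-TZVP, gives gas-phase reaction energies of +24.4 kcal/mol for the trifluoromethyl member and +27.5 kcal/mol for the acetyl(methyl)amino member.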